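What do the drawn structures settle, before any calculation? The step is `[CH:5]#[N+:6][CH2-:4].C[C:7]#[C:9]c1ccc(C#N)cc1>>C[C:7]1=[C:9](c2ccc(C#N)cc2)[CH:5]=[N:6][CH2:4]1`. Two bonds form, C5-C9 and C4-C7, between `C#[N+][CH2-]` and the triple bond of `C[C:7]#[C:9]c1ccc(C#N)cc1`. The product `C[C:7]1=[C:9](c2ccc(C#N)cc2)[CH:5]=[N:6][CH2:4]1` holds a five-membered ring. The group that varies sits directly on C9, an atom that gains a bond: a 4-cyanophenyl ring in this member, an acetoxymethyl group in the other, `C[C:7]#[C:9]COC(C)=O`. C7 carries a methyl group in both members, and `C#[N+][CH2-]` stays the same.

What might one expect from that single change? The forecaster reasoned that conjugation with the cyano-bearing ring would pull the empty orbital of the triple bond down and make C7 electrophilic. It reasoned that C4 would attack that carbon, and that the developing negative charge on C9 would spread into the ring and on to the cyano group. The forecaster thought the methylene of the other member would insulate the ester group from the triple bond. That member's barrier should resemble the barrier of an unactivated internal alkyne. The forecaster concluded that the 4-cyanophenyl member would have the lower barrier by a clear margin.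

What follows is electronic energy at ωB97M-V/def2-TZVP on geometries from B3LYP-D3(BJ)/def2-SVP in the gas phase wherever nothing else is named, with each barrier counted from the complex of the two partners. The blind forecast that the 4-cyanophenyl member would have the lower barrier does not hold: the barrier in electronic energy above the complex of the two partners at ωB97M-V/def2-TZVP//B3LYP-D3(BJ)/def2-SVP in the gas phase for the 4-cyanophenyl member, 14.8 kcal/mol, is higher than that for the acetoxymethyl member, 12.1 kcal/mol. On the size of the gap, the blind forecast of 4.0 kcal/mol for the gap by which the 4-cyanophenyl member would lie below the other, both barriers taken in electronic energy above the complex of the two partners at ωB97M-V/def2-TZVP//B3LYP-D3(BJ)/def2-SVP in the gas phase, came out 6.7 kcal/mol too large. From one member to the other, the barrier in electronic energy above the complex of the two partners at ωB97M-V/def2-TZVP//B3LYP-D3(BJ)/def2-SVP in the gas phase of the 4-cyanophenyl member lies 2.7 kcal/mol above that of the acetoxymethyl member.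

What has to be known next is what each transition state looks like in its bonds. Bond orders are Wiberg bond orders in the IAO basis, at B3LYP-D3(BJ)/def2-SVP. C5-C9 ends on the carbon with the varied group, so that bond is the one to ask about; C4-C7 ends on the carbon with the methyl group. Has either bond come further in one member than in the other? The two members are about the same in the mean share of their change in bond order that the two forming bonds have made, the share of its change in bond order that C5-C9 has made and the share of its change in bond order that C4-C7 has made, all at the transition state. Within the acetoxymethyl member, at the transition state of the acetoxymethyl member, C4-C7 and C5-C9 are about equally far along. How evenly do the two bonds change in each member? The synchronicity at the transition state of the acetoxymethyl member, 0.92, is larger than that at the transition state of the 4-cyanophenyl member, 0.81. And where on the path do the saddle points sit? The transition state is early in both members.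

Where does the step end? The reaction energy in electronic energy between the minima at the two ends of the path at ωB97M-V/def2-TZVP//B3LYP-D3(BJ)/def2-SVP in the gas phase for the acetoxymethyl member, -92.5 kcal/mol, is lower than that for the 4-cyanophenyl member, -89.0 kcal/mol.

One last question remains: how much of the barrier gap hangs on the energy method? The acetoxymethyl member has a barrier of 10.7 kcal/mol in electronic energy above the complex of the two partners at B3LYP-D3(BJ)/def2-SVP in the gas phase for the acetoxymethyl member. The 4-cyanophenyl member has a barrier of 13.7 kcal/mol in electronic energy above the complex of the two partners at B3LYP-D3(BJ)/def2-SVP in the gas phase for the 4-cyanophenyl member.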